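Exam question: how high is the barrier of the step `C[CH2:8][C:6][N:1](C)C>>C/[CH:8]=[CH:6]\[N:1](C)C`, and what do the barrier and the reaction energy come to at each level of theory applied to its optimised structures?

Answer: start with the groups on the reacting atoms. In the reactant, C6 is the carbene carbon and has two neighbours: the dimethylamino group, bound through N1, and C8. C8 carries a methyl group, one hydrogen and H8. In the product, the former H8 stands on C6, the dimethylamino group is still on C6, and C8 keeps its methyl group and its other hydrogen. Reading the two sides against each other, H8-C8 breaks, H8-C6 forms, and C8-C6 rises to a double bond.

As drawn, from left to right, this step is a 1,2-shift of hydrogen in a singlet carbene.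

The saddle point and the minima on both sides were optimised at B3LYP-D3(BJ)/def2-SVP, which makes this the geometry's own level. Every other level here is a single point on those geometries. This leaves three open questions. How high is the barrier? What is the reaction energy? How far does each number differ from one level to the next?

What follows is electronic energy at B3LYP-D3(BJ)/def2-SVP in the gas phase wherever nothing else is named, with each barrier counted from the reactant at its lowest located minimum.

Starting from the carbene, the step has to pass a barrier in electronic energy above the reactant at its lowest located minimum at B3LYP-D3(BJ)/def2-SVP in the gas phase that comes to 29.9 kcal/mol. Between its two ends the calculation finds a reaction energy of -31.9 kcal/mol in electronic energy between the separate, relaxed molecules of the two sides at B3LYP-D3(BJ)/def2-SVP in the gas phase.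

The next level to take is a second functional on the same basis set. What does it give for this saddle point? On those geometries, the calculation yields a barrier in electronic energy above the reactant at its lowest located minimum at PBE0-D3(BJ)/def2-SVP//B3LYP-D3(BJ)/def2-SVP in the gas phase that comes to 27.8 kcal/mol. For the two ends of the step it yields a reaction energy of -32.7 kcal/mol in electronic energy between the separate, relaxed molecules of the two sides at PBE0-D3(BJ)/def2-SVP//B3LYP-D3(BJ)/def2-SVP in the gas phase. In electronic energy in the gas phase, the change from B3LYP-D3(BJ)/def2-SVP to PBE0-D3(BJ)/def2-SVP//B3LYP-D3(BJ)/def2-SVP lowers the barrier, counted from the reactant at its lowest located minimum, by 2.1 kcal/mol.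

The remaining level carries a different basis set as well. Which numbers belong to it? On the same geometries, the calculation arrives at a barrier in electronic energy above the reactant at its lowest located minimum at ωB97M-V/def2-TZVP//B3LYP-D3(BJ)/def2-SVP in the gas phase that comes to 32.4 kcal/mol. For the two ends, it arrives at a reaction energy of -27.9 kcal/mol in electronic energy between the separate, relaxed molecules of the two sides at ωB97M-V/def2-TZVP//B3LYP-D3(BJ)/def2-SVP in the gas phase. In electronic energy in the gas phase, the change from B3LYP-D3(BJ)/def2-SVP to ωB97M-V/def2-TZVP//B3LYP-D3(BJ)/def2-SVP raises the barrier, counted from the reactant at its lowest located minimum, by 2.4 kcal/mol.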